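Which bonds have to be made and broken in `C[C@@H:8]([OH:4])[CH:7](N)N>>N[CH2:7]N.C[CH:8]=[O:4]`? A class means here the same pattern of bonds that form, break or change their order, between the same elements; its members are steps of two public data sets, computed anew. Read the labels with me. The bond C7-H4 forms. Two bonds break, O4-H4 and C7-C8. One bond changes its order: C8-O4 rises to a double bond. You have four changes, then, and they all sit on four atoms: C7, C8, O4 and H4.

Now look at what carries those atoms. The reactant, `C[C@@H:8]([OH:4])[CH:7](N)N`, is an amino alcohol with a chain of three carbons. What sits on C8? You find a methyl group, one hydrogen, C7, and the hydroxyl group made up of O4 and H4; as drawn, C8 is a stereocentre. What sits on C7? Two amino groups, one hydrogen and C8. The bond that breaks between the carbons therefore joins a carbon bearing one oxygen to a carbon bearing two nitrogens. And where does H4 stand relative to C7? As drawn, O4 and C7 are both attached to C8, so H4 starts two bonds away from C7's neighbour. At the saddle point the reacting atoms form a ring of four atoms. No atom carries a formal charge anywhere in the step, and one molecule gives two. What comes out? You get diaminomethane, `N[CH2:7]N`, with the former H4 on C7 where C8 stood, and acetaldehyde, `C[CH:8]=[O:4]`, with its aldehyde group at C8 and the stereocentre gone.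

Geometries from B3LYP-D3(BJ)/def2-SVP; on them electronic energies in the gas phase, barriers from the minimum at the reactant end of the path. At B3LYP/def2-SVP this step's barrier is 90.7 kcal/mol, at B3LYP-D3(BJ)/def2-SVP 91.0 kcal/mol: a move by +0.3 kcal/mol. Among the 194 steps of its class computed alike the median move is 0.0 kcal/mol; between -0.4 kcal/mol and +0.4 kcal/mol lie eight of ten: this step lies inside that span. Between B3LYP/def2-SVP and B3LYP-D3(BJ)/def2-SVP the class's median move is small, 0.0 kcal/mol: on a next step of this class computed alike it is the allowance that counts: 0.4 kcal/mol around the barrier at B3LYP/def2-SVP with the median added, as in eight of ten or more of these steps. On this step itself 90.7 kcal/mol with the median added gives 90.7 kcal/mol, 0.3 kcal/mol from the 91.0 kcal/mol at B3LYP-D3(BJ)/def2-SVP: within that allowance; without the median added the miss is 0.3 kcal/mol; this step is one of the 194 steps counted.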